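Let us put both molecules on the board and read them before anything else. The first is `Cl[C:9]#[N+:2][O-:8]`: a chlorine sits on C9, C9 is drawn triply bonded to N2, N2 carries the formal positive charge and O8 the formal negative one. The other is `COC(=O)[C:4](OC(C)=O)=[CH2:1]`: an alkene whose C4 bears both a methyl ester group and an acetoxy group, while C1 is a plain methylene end with nothing but hydrogens on it.

The product is `COC(=O)[C@:4]1(OC(C)=O)[C:9](Cl)=[N:2][O:8][CH2:1]1`. Comparing the drawings, we see what has to happen. C9-C4 forms and O8-C1 forms, and these two new bonds close a ring of five atoms: C4, C9, N2, O8 and C1. Inside that ring C9-N2 drops to a double bond, and C4-C1 drops to a single bond. C4 ends up with four different neighbours, carrying the ester, the acetoxy group, the chlorine-bearing C9 and the methylene C1.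

So we have our questions. Where along the path does the transition state lie? How high is it? How do the two new bonds stand relative to one another at the saddle point? Does the path pass through any stop on the way?

Two conventions before we walk. For everything said about bonds, charges are IAO charges and bond orders are Wiberg bond orders in the IAO basis. For the energies, what follows is electronic energy at B3LYP-D3(BJ)/def2-SVP in the gas phase wherever nothing else is named, with each barrier counted from the complex of the two partners.

Now we follow the path from the reactant end and keep our eyes on the two gaps, carbon to carbon and oxygen to carbon. In the calculation, at 25% of the stretch of the path in which the bonds change the electronic energy at B3LYP-D3(BJ)/def2-SVP in the gas phase is 11.0 kcal/mol above the complex of the two partners, with C9-C4 at 2.40 Å (bond order 0.14), O8-C1 at 2.33 Å (0.17).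

The saddle point is the next thing to locate. On this path the transition state comes at 34% of the stretch of the path in which the bonds change. On its character, judged by how far the bond changes have come, the transition state is early. The reacting atoms there form a ring of five atoms, with the carbonyl group of the methyl ester s-cis to the reacting C4-C1 double bond. For its height the path itself has a barrier in electronic energy above the complex of the two partners at B3LYP-D3(BJ)/def2-SVP in the gas phase that comes to 11.7 kcal/mol. Re-evaluating the same geometries yields a barrier in electronic energy above the complex of the two partners at ωB97M-V/def2-TZVP//B3LYP-D3(BJ)/def2-SVP in the gas phase that comes to 13.4 kcal/mol.

What about the two new bonds against each other? Here the computed bond orders speak: at the transition state, O8-C1 and C9-C4 are about equally far along. We can also ask where each one passes its midpoint. For the carbon-carbon bond, C9-C4 reaches half of its change at 54% of the stretch of the path in which the bonds change. For the oxygen-carbon bond, O8-C1 reaches half of its change at 53% of that stretch. On the question of a stop on the way, the path runs in one stage.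

That leaves the product end. What we look at there is the ring itself: the same two distances, now as ring bonds, and the energy that goes with them. Close to the end of the walk, at 97% of the stretch of the path in which the bonds change the electronic energy at B3LYP-D3(BJ)/def2-SVP in the gas phase is 30.4 kcal/mol below the complex of the two partners, with C9-C4 at 1.63 Å (bond order 0.89), O8-C1 at 1.59 Å (0.86).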